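You have the step on the board: `C[n:7]1[n:9][n:2][c:1](-c2ccccc2-c2cc(F)cc(F)c2)[n:5]1>>C[N-:7][N+:5]#[C:1]c1ccccc1-c1cc(F)cc(F)c1.[N:9]#[N:2]`. Which groups sit on or next to the reacting atoms? N7 carries a methyl group. C1 carries a phenyl ring, and the ortho position of that ring bears a second phenyl ring with a fluorine at each of its two meta positions. The step drawn here, read from left to right, is a loss of dinitrogen from a 2-substituted tetrazole to a nitrile imine.

What stands on the left? One molecule, `C[n:7]1[n:9][n:2][c:1](-c2ccccc2-c2cc(F)cc(F)c2)[n:5]1`. Its central ring has five members, four nitrogens and one carbon. Go round it once: N7 is bonded to N9, N9 to N2, N2 to C1, C1 to N5, and N5 to N7.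

What stands on the right? Two molecules. One is `C[N-:7][N+:5]#[C:1]c1ccccc1-c1cc(F)cc(F)c1`, the nitrile imine, in which C1, N5 and N7 form an open chain. You see a positive formal charge on N5 and a negative formal charge on N7. C1 has two neighbours here, N5 and the carbon of the phenyl ring, and N5 has two as well, C1 and N7. The other molecule is `[N:9]#[N:2]`, dinitrogen, built from N9 and N2, each of which has the other as its only neighbour.

Which bonds are gone? Two bonds break, C1-N2 and N7-N9. And which are new? The right side joins no pair of atoms that was unbonded on the left. What you do find are two pairs drawn differently on the two sides: C1-N5 and N9-N2 are each a ring bond in the tetrazole and a triple bond in the products.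

By reaction energy is meant the difference between the separate, relaxed molecules of the two sides; the two levels differ in how the energy is computed, not in the structures: the geometries are those of B3LYP-D3(BJ)/def2-SVP; all energies are electronic energies in the gas phase. This step's reaction energy reads 24.0 kcal/mol at B3LYP-D3(BJ)/def2-SVP and 17.1 kcal/mol at B3LYP-D3(BJ)/def2-TZVP, a shift of -6.9 kcal/mol. Among the 274 steps counted for this class, the same change of level shifts the reaction energy by -7.1 kcal/mol in the median, by -7.6 kcal/mol to -6.4 kcal/mol in eight of ten; among those counted, this step lies inside that span. With a further step of this class in hand, the class's rule gives that step's reaction energy at B3LYP-D3(BJ)/def2-TZVP as the one at B3LYP-D3(BJ)/def2-SVP less 7.1 kcal/mol, usually to within 0.7 kcal/mol, as far as that span reaches from the median; such a margin covers the move from one level to the other and says nothing of the error left at the second. For this step the rule yields 24.0 kcal/mol less 7.1 kcal/mol, that is 16.9 kcal/mol; at B3LYP-D3(BJ)/def2-TZVP the calculation gives 17.1 kcal/mol; the difference, 0.2 kcal/mol, is inside the margin.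

How often such an estimate holds was counted on some computed cases of the class; for further cases it may hold less often.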